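Every atom keeps its bonded partners here, and the start and the end are drawn alike. I take the drawing first: `Cc1cc(Cl)cc(N2C=Nc3c[c:7]([CH3:2])[c:1](-[c:12]4[cH:8]c(C(=O)[NH2:10])cc[c:11]4[F:5])[cH:3]c3[C@H]2C(=O)N(C)C[C@@H]2CCC[NH:6]2)c1`

I read off the moving part. It is C1-C12, the bond from the fused ring system to the ring with the fluorine and the amide. What happens here is the passage of two linked aromatic rings through a common plane. I check what guards that bond. Of the four atoms beside the axis, C7 bears a methyl group, C3 bears a hydrogen, C11 bears a fluorine and C8 bears a hydrogen. Both energies and geometries were computed with OrbMol v2, which is a neural network potential. I fix the route next. At the transition state C7 faces C8 and C3 faces C11. A second flat form, C7 beside C11, was left out. I set down the blind forecast before I look at any result.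

The forecaster judged this route the gentler flat passage, with the methyl group kept away from the fluorine. The main cost, in that view, came from the methyl hydrogens pressing on H8, bending the central bond and splaying the rings. H3 against the fluorine looked like a smaller penalty, the fluorine being small and the polar contact slightly attractive. Lost conjugation was taken as partly regained in the flat form. The amide, meta to the bond, and the remote fused ring with its side chain were thought to matter little, apart from a slight push on H3 from the substituent next to C3. Relaxing ring angles and some out-of-plane distortion were expected to hold the barrier down, and the start was pictured as strongly twisted, mainly by the methyl group with some help from the fluorine.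

Now I open the calculation. The potential stands in for ωB97M-V with def2-TZVPD. I begin with the geometry. The twist of one ring against the other reads 3° at the saddle, against about 55° at the start and about 60° at the end. At the transition state the torsion angle C7-C1-C12-C11 comes to 175°. For the twist at the start the guess was 58°, about 3° too wide. At the start C1-C12 is 1.49 Å, at the transition state 1.50 Å, at the end 1.49 Å. The angle C3-C1-C12 goes from 117° at the start to 119° in the transition structure and to 119° at the end. I go through the contacts. Where C7 passes C8, the nearest approach is H2···H8 at 1.91 Å. Where C3 passes C11, the nearest approach is H3···F5 at 1.92 Å. I also track the amide hydrogen H10 and the ring nitrogen N6 at the far end of the side chain. The distance H10···N6 is 2.1 Å at the start, 7.4 Å at the saddle and 8.5 Å at the end. I turn to the energies. Barriers count from the starting form, as gas-phase electronic energy, save where noted. I find a saddle point 16.6 kcal/mol above the start in electronic energy. The path started from one starting conformer. The forecast of 7.5 kcal/mol for the barrier in electronic energy lay 9.1 kcal/mol too low. Then I get a barrier of 17.6 kcal/mol in free energy at 298 K, low modes after Grimme. I also note a return barrier of 10.5 kcal/mol in electronic energy. The step ends 6.1 kcal/mol above its start in electronic energy. In free energy at 298 K, the end minus the start is 5.2 kcal/mol.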